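The 4-fluorophenyl member is `Fc1ccc([NH2+:8][BH3-:7])cc1.C[N:5]=[CH2:3]>>Fc1ccc([NH:8][BH2:7])cc1.C[NH:5][CH3:3]`, and the benzyl member is `c1ccc(C[NH2+:8][BH3-:7])cc1.C[N:5]=[CH2:3]>>c1ccc(C[NH:8][BH2:7])cc1.C[NH:5][CH3:3]`. Each of the two reactions drawn here, read from left to right, is a transfer of two hydrogens from an amine borane to an imine.

The imine is the same molecule in both members: `[CH2:3]=[N:5]C`, with a methyl group on N5 and a methylene end at C3, joined to N5 by a double bond. The reacting core of the amine borane is also the same. N8 carries H8 and a formal positive charge, B7 carries H7, two further hydrogens and a formal negative charge, and N8 is bonded to B7. In both members two bonds form, H8-N5 and H7-C3, and two break, H8-N8 and B7-H7, while C3-N5 drops to a single bond. The one group that is changed stands on N8, an atom of a bond that breaks. In the 4-fluorophenyl member, N8 is bonded directly to a ring carbon, and fluorine occupies the ring position para to that carbon. In the benzyl member, a methylene carbon stands between N8 and an unsubstituted phenyl ring. The imine gives dimethylamine, `CNC`, in both members. The amine borane gives `[BH2:7][NH:8]c1ccc(F)cc1` in the 4-fluorophenyl member and `[BH2:7][NH:8]Cc1ccccc1` in the benzyl member, each uncharged as drawn, with one hydrogen on N8 and two on B7.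

Either member's barrier starts from the separated molecules; gaps of 1.0 kcal/mol or less are left uncalled; electronic energy and the gas phase apply to every barrier here; one set of geometries, from B3LYP-D3(BJ)/def2-SVP, serves both levels. For the 4-fluorophenyl member the barrier at M06-2X/def2-TZVP is 9.0 kcal/mol, for the benzyl member it is 12.1 kcal/mol: the 4-fluorophenyl member has the lower barrier, by 3.1 kcal/mol. At ωB97M-V/def2-TZVP the barrier is 9.5 kcal/mol for the 4-fluorophenyl member and 14.0 kcal/mol for the benzyl member, a gap of 4.5 kcal/mol with the 4-fluorophenyl member as the lower. The 4-fluorophenyl member's barrier moves by +0.5 kcal/mol from M06-2X/def2-TZVP to ωB97M-V/def2-TZVP, the benzyl member's by +1.9 kcal/mol; the gap between the two, counted as the benzyl member's barrier less the 4-fluorophenyl member's, changes from +3.1 kcal/mol to +4.5 kcal/mol, by 1.4 kcal/mol. Over 148 counted pairs, made of 122 reactions of this class, the sizes of the moves have these medians: 1.8 kcal/mol for a barrier, 0.3 kcal/mol for a gap; for eight of ten gaps the move is 0.6 kcal/mol or less; 90 of the pairs have a gap that is called at M06-2X/def2-TZVP: at ωB97M-V/def2-TZVP the order is kept in 80 of these, turned round in none and too close to call in 10; this pair is among those counted. Should a further pair of this class come up, the gap at M06-2X/def2-TZVP stands for the gap at ωB97M-V/def2-TZVP, give or take 0.6 kcal/mol in eight cases of ten; the barriers themselves move at least twice as far: 1.8 kcal/mol in the median against 0.3 kcal/mol; these numbers are on the change of level alone, not on how true either level is. Here the gap moves by 1.4 kcal/mol, which is beyond the allowance of 0.6 kcal/mol; and the order stands: the lower barrier is the 4-fluorophenyl member's at M06-2X/def2-TZVP and at ωB97M-V/def2-TZVP.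

How often such an estimate holds was counted on some computed cases of the class; for further cases it may hold less often.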